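`[CH2:8]=[S+:2][O-:3].FC(F)(F)[C:6]#[CH:5]>>FC(F)(F)[C:6]1=[CH:5][CH2:8][S:2][O:3]1`

`N#CC[C:8](CC#N)=[S+:2][O-:3].FC(F)(F)[C:6]#[CH:5]>>N#CC[C:8]1(CC#N)[S:2][O:3][C:6](C(F)(F)F)=[CH:5]1`

Read from left to right, both reactions drawn here are of one class: each is a 1,3-dipolar cycloaddition of a sulfine (a thiocarbonyl oxide) to an alkyne.

The single change between the two structures stands on C8: in the hydrogen member this carbon carries two hydrogen atoms, and in the cyanomethyl member it carries two cyanomethyl groups, each joined to C8 through its methylene carbon. The rest of the drawn reactants is common to both members. In the sulfine, C8 is doubly bonded to S2 and S2 is singly bonded to O3, with a formal positive charge on S2 and a formal negative charge on O3. The alkyne is the same molecule in both members: a triple bond joins C5, which carries a hydrogen atom, to C6, which carries a trifluoromethyl group. Two bonds form, C8-C5 and O3-C6, and none breaks as drawn. C8-S2 drops to a single bond, and C5-C6 is a double bond in the product. The changed group sits directly on a reacting atom, one end of the new bond C8-C5. Each product is a neutral five-membered ring of O3, S2, C8, C5 and C6, in which C6 bears the trifluoromethyl group. In the product of the hydrogen member, C8 is a ring methylene; in the product of the cyanomethyl member, it bears both cyanomethyl groups.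

One set of geometries, from the gas phase, serves both media; both members' barriers are counted from the separated molecules; all barriers here are electronic energies from one level, B3LYP-D3(BJ)/def2-SVP; which barrier is the lower is said only for gaps over 1.0 kcal/mol.

The barriers in the gas phase are 10.3 kcal/mol for the hydrogen member and 10.7 kcal/mol for the cyanomethyl member; with 0.4 kcal/mol between the two, the barriers are too close to call.

In a conductor-like polarizable continuum model of acetonitrile the barrier is 11.3 kcal/mol for the hydrogen member and 13.4 kcal/mol for the cyanomethyl member, a gap of 2.1 kcal/mol with the hydrogen member as the lower.

The change from the gas phase to the conductor-like model of acetonitrile moves the hydrogen member's barrier by +1.0 kcal/mol and the cyanomethyl member's by +2.7 kcal/mol: the gap (the cyanomethyl member's barrier less the hydrogen member's) goes from +0.4 kcal/mol to +2.1 kcal/mol and so moves by 1.7 kcal/mol.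

Over 562 counted pairs, made of 457 reactions of this class, the same change of medium moves a barrier by 3.0 kcal/mol in the median and a pair's gap by 0.4 kcal/mol, sizes without sign; eight of ten gaps move by 1.0 kcal/mol or less; the order that is called in the gas phase, in 276 pairs, stands in the conductor-like model of acetonitrile in 221, is turned round in 1 and is too close to call in 54; the count takes in this pair too.

If a further pair of this class is in question, the gap in the gas phase stands for the gap in the conductor-like model of acetonitrile, give or take 1.0 kcal/mol in eight cases of ten; a barrier by itself moves by 3.0 kcal/mol in the median, at least twice as far as a gap (0.4 kcal/mol); the 1.0 kcal/mol comes from the spread of the gaps' moves and says nothing of the error of the continuum model.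

For this pair the gap's move is 1.7 kcal/mol: beyond the 1.0 kcal/mol that covers eight cases of ten; the order of the two is too close to call in the gas phase and called in the conductor-like model of acetonitrile, with the hydrogen member the lower.

How often such an estimate holds was counted on some computed cases of the class; for further cases it may hold less often.

Oxidised sulfur needs a larger basis than def2-SVP. On the same geometries the more reliable ωB97M-V/def2-TZVP gives gas-phase barriers of 19.9 kcal/mol for the hydrogen member and 20.4 kcal/mol for the cyanomethyl member.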